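Take the drawing first, class, and read it from left to right: `COC(=O)c1ccc([CH2:7][C:8][O:6]C)cc1>>COC(=O)c1ccc(/[CH:7]=[CH:8]/[O:6]C)cc1`. Start at C8. You see exactly two neighbours there, the oxygen O6 and the carbon C7, and O6 carries a methyl group, so C8 bears a methoxy group and no hydrogen at all. Now go to its neighbour C7. It carries two hydrogens, one of them named H7, and its remaining bond goes to a benzene ring. Follow that ring round to the carbon opposite C7 and you find a methyl ester group. The atoms to watch are C7, C8 and H7.

The step drawn here, read from left to right, is a 1,2-shift of hydrogen in a singlet carbene.

Now compare the two sides of the arrow. H7 sits on C7 on the left and on C8 on the right, so H7-C8 forms and H7-C7 breaks. On the right, C7-C8 rises to a double bond, with C7 holding one hydrogen and the ring, and C8 holding the former H7 and O6. The ring, the ester group and the methyl group on O6 are drawn alike on both sides.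

You need two conventions for what comes next. The level is B3LYP-D3(BJ)/def2-SVP in the gas phase and the energies are given in electronic energy, unless something else is named; a barrier is counted from the minimum at the reactant end of the path. Also, bond orders are Wiberg bond orders in the IAO basis.

Keep your eye on H7 from here on. Where do H7-C8 and H7-C7 stand on the way up? At 47% of the stretch of the path in which the bonds change the electronic energy at B3LYP-D3(BJ)/def2-SVP in the gas phase is 16.7 kcal/mol above the minimum at the reactant end of the path, with H7-C8 at 1.40 Å (bond order 0.31), H7-C7 at 1.24 Å (0.58).

Where does the transition state lie? The transition state comes at 57% of the stretch of the path in which the bonds change.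

How high is it? The calculation arrives at a barrier of 18.4 kcal/mol in electronic energy above the minimum at the reactant end of the path at B3LYP-D3(BJ)/def2-SVP in the gas phase. Beside that stands a barrier of 20.3 kcal/mol in electronic energy above the minimum at the reactant end of the path at ωB97M-V/def2-TZVP//B3LYP-D3(BJ)/def2-SVP in the gas phase.

And how far have the two bonds to H7 moved at that point, taken as a pair? The two forming and breaking bonds have made 49% of their change in bond order at the transition state, on average: by that measure (under 40% early, over 60% late) it is central; where it lies on the way, in per cent of the stretch, is another measure. The path runs in one stage.

Where do H7-C8 and H7-C7 stand on the far side of the top? At 92% of the stretch of the path in which the bonds change the electronic energy at B3LYP-D3(BJ)/def2-SVP in the gas phase is 5.1 kcal/mol below the minimum at the reactant end of the path, with H7-C8 at 1.15 Å (bond order 0.85), H7-C7 at 1.70 Å (0.07). At 92% of that stretch the path is not yet at its end: the energy there lies 50.9 kcal/mol above the minimum at the product end of the path. Over the whole step you get a reaction energy of -56.0 kcal/mol in electronic energy between the minima at the two ends of the path at B3LYP-D3(BJ)/def2-SVP in the gas phase.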